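Which bonds have to be made and broken in `CC(=O)[N-:1][N+:3](C)=[CH2:7].FC(F)(F)[C:6]#[CH:4]>>CC(=O)[N:1]1[N:3](C)[CH2:7][C:6](C(F)(F)F)=[CH:4]1`? You break none outright and make two, C7-C6 and N1-C4. Of the bonds already there, C7-N3 drops to a single bond, and the triple bond C6-C4 becomes a double bond. The step drawn here, read from left to right, is a 1,3-dipolar cycloaddition of an azomethine imine to an alkyne. What is the azomethine imine here? It is `[CH2:7]=[N+:3](C)[N-:1]C(C)=O`, a chain of three atoms: N1, N3 and C7. N1 carries the formal negative charge and an acetyl group. N3 carries the formal positive charge and a methyl group, and C7 is a methylene end. And the alkyne? It is `[CH:4]#[C:6]C(F)(F)F`, with a trifluoromethyl group on C6 and one hydrogen on C4. What is new in `CC(=O)[N:1]1[CH:4]=[C:6](C(F)(F)F)[CH2:7][N:3]1C`? It has a five-membered ring, and the formal charges are gone. N1 now bears C4 as well as its acetyl group, and C4 bears N1 as well as its hydrogen. C6 bears C7 as well as its trifluoromethyl group, and C7 bears C6 as well as its two hydrogens. Barriers from the separated molecules, in electronic energy, in the gas phase, on geometries optimised at B3LYP-D3(BJ)/def2-SVP. This step's barrier reads 9.3 kcal/mol at B3LYP/def2-SVP and 2.0 kcal/mol at B3LYP-D3(BJ)/def2-SVP, a move by -7.3 kcal/mol. In its class the 392 steps computed alike have a median move of -8.6 kcal/mol; eight of ten moves range from -10.1 kcal/mol to -7.3 kcal/mol: this step lies at the upper edge of that span. What to allow for on a next step of this class computed alike: 1.5 kcal/mol around the barrier at B3LYP/def2-SVP with the class's median added, as in eight of ten or more of these steps. Left as they are, this step's two barriers are 7.3 kcal/mol apart; with the median added the sum reads 0.7 kcal/mol and misses by 1.3 kcal/mol: within the allowance. This step is itself among the 392 steps counted.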